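At the reactant end of the path, where no bond has started to change, stand the two molecules on the left of this reaction: `COC[C:4]#[N+:3][S-:5].FC(F)(F)[C:7]#[CH:8]>>COC[c:4]1[n:3][s:5][c:7](C(F)(F)F)[cH:8]1`. As drawn, from left to right, this step is a 1,3-dipolar cycloaddition of a nitrile sulfide to an alkyne.

What is the first molecule? It is `COC[C:4]#[N+:3][S-:5]`, and its reacting atoms form a chain of three: C4, N3 and S5. C4 is joined to N3 by a triple bond, and N3 is joined to S5 by a single bond. N3 carries a formal positive charge and S5 a formal negative charge, so the molecule as a whole is neutral. S5 bears no further group.

What sits on C4? C4 bears the only substituent of this molecule, a methoxymethyl group. Its methylene carbon is the atom bonded directly to C4, and the oxygen of the methoxy unit stands one atom further out.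

What is the second molecule? It is `[CH:8]#[C:7]C(F)(F)F`, and its reacting atoms are the two carbons of the triple bond, C7 and C8. C7 carries a trifluoromethyl group, with three fluorines on the carbon attached to it. C8 carries a hydrogen. The two ends of this triple bond thus differ as drawn.

Which bonds form? Two bonds form. The new bond C4-C8 joins the substituted carbon of the first molecule to the hydrogen-bearing carbon of the second. The new bond S5-C7 joins the sulfur to the carbon that carries the trifluoromethyl group. N3 gains no new partner.

Does anything break? No bond breaks in this step: every atom of the two molecules is still present in the one product. C4-N3 and C8-C7, each drawn as a triple bond at the reactant end, remain as bonds of the new ring and are no longer drawn as triple bonds.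

What stands at the product end? The product is `COC[c:4]1[cH:8][c:7](C(F)(F)F)[s:5][n:3]1`, which has a five-membered ring of three carbons, one nitrogen and one sulfur. Around that ring the atoms run C4, N3, S5, C7, C8 and back to C4. The methoxymethyl group is still on C4, next to N3. The trifluoromethyl group is still on C7, next to S5. The hydrogen is still on C8, which lies between C4 and C7.

How far a bond has come means the share that it has made of its change in Wiberg bond order between the path's two ends; energies are electronic, at B3LYP-D3(BJ)/def2-SVP, in the gas phase, counted from the complex of the two partners. This step's barrier is 7.9 kcal/mol and its reaction energy -80.9 kcal/mol. The saddle point has C4-C8 at 2.30 Å (bond order 0.21) and S5-C7 at 2.79 Å (bond order 0.19).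

At the saddle point the two forming bonds have come 16% of their way on the mean; its class, 205 steps computed alike, has a median of 18%, with eight of ten from 16% to 20%: this step lies at the lower edge of that span, within a point of its end. Halved at the median of their reaction energies, -75.4 kcal/mol, these steps show a median of 17% at the saddle points of the more downhill half and of 19% in the other half: in this class the bonds have come less far at the saddle points of the more downhill steps; this step is of the more downhill half. Its class beside two others computed alike, in the order of their median reaction energies; each gives that median and the median of how far the bonds have come at the saddle points: this step's own class, 205 steps: -75.4 kcal/mol, 18%; 195 steps of the kind a rearrangement of an isocyanide to a nitrile: -19.3 kcal/mol, 61%; 158 steps of the kind a loss of carbon monoxide from a furan-2,3-dione to an alpha-oxoketene: +18.8 kcal/mol, 69%. Within 2 points of the median of this step's class: there lie eight of ten or more of its steps, and so much a next step of the class has to allow for; less far the more downhill that next step is. This step's reaction energy is better taken from ωB97M-V/def2-TZVP, which on the same geometries gives -89.1 kcal/mol. At ωB97M-V/def2-TZVP the median reaction energy for this step's class would be about -83 kcal/mol in place of -75.4 kcal/mol.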